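`O=C[C:1]#[N+:5][S-:9].O=C(C1CC1)[CH:8]=[CH2:6]`

A formyl group sits on C1 of `O=C[C:1]#[N+:5][S-:9]`, and C1 is triple-bonded to N5. N5 carries a formal positive charge and is single-bonded to S9, the terminal atom, which carries a formal negative charge. In `O=C(C1CC1)[CH:8]=[CH2:6]` a carbonyl group stands on C8, and that carbonyl carbon also bears a cyclopropyl ring; C8 carries one hydrogen and is double-bonded to C6, a terminal methylene carbon. The product as drawn is `O=C[C:1]1=[N:5][S:9][CH2:6][C@H:8]1C(=O)C1CC1`. The step drawn here, read from left to right, is a 1,3-dipolar cycloaddition of a nitrile sulfide to an alkene. The new bonds are C1-C8 and S9-C6. C1-C8 joins the carbon bearing the formyl group to the carbon bearing the ketone carbonyl, and S9-C6 joins the sulfur to the methylene end. These two bonds close a five-membered ring of C1, N5, S9, C6 and C8. No bond is drawn as breaking. C8-C6 drops to a single bond, and C1-N5, triple on the left, is double on the right. The product carries no formal charge on N5 or S9. C8 is bonded in the product to C1, C6, the ketone carbonyl carbon and its hydrogen, and it is drawn as a stereocentre with one defined configuration. Both levels are run on one set of geometries, from B3LYP-D3(BJ)/def2-SVP; reaction energies are differences between the separate, relaxed molecules of the two sides; the energies are electronic, in the gas phase. At B3LYP-D3(BJ)/def2-SVP this step's reaction energy is -51.0 kcal/mol; at ωB97M-V/def2-TZVP it is -59.7 kcal/mol; that is a shift of -8.7 kcal/mol. Over 792 counted steps of this class, the same change of level shifts the reaction energy by -7.6 kcal/mol in the median, by -9.4 kcal/mol to -6.3 kcal/mol in eight of ten; this step, one of those counted, lies inside that span. As to a further step of the class, take 7.6 kcal/mol off the value at B3LYP-D3(BJ)/def2-SVP, and the result estimates its reaction energy at ωB97M-V/def2-TZVP, usually to within 1.8 kcal/mol, as far as that span reaches from the median; what the margin covers is the shift's spread among the counted steps, not the error of either level. Worked on this step, -51.0 kcal/mol less 7.6 kcal/mol makes -58.6 kcal/mol; the calculation at ωB97M-V/def2-TZVP has -59.7 kcal/mol, 1.1 kcal/mol away, inside the margin.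

How often such an estimate holds was counted on some computed cases of the class; for further cases it may hold less often.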